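`CC(C)(C)[C+]([CH:2]=[CH2:1])[CH:9]=[CH2:6]>>CC(C)(C)C1=[CH:9][CH2:6][CH2:1][CH+:2]1`

`F[C+]([CH:2]=[CH2:1])[CH:9]=[CH2:6]>>FC1=[CH:9][CH2:6][CH2:1][CH+:2]1`

Taken from left to right as drawn, the one reaction is a 4 pi electrocyclic ring closure of a pentadienyl cation and so is the other.

The tert-butyl member carries a tert-butyl group where the fluoro member carries a fluorine atom, and that is the one change between the two reactions. The left-hand side of each is an open chain of five carbons with a positive charge on its middle carbon, and that middle carbon holds the group. The right-hand side of each is a five-membered ring. In both members the new bond is C1-C6, which joins the two chain ends. C1-C2 drops to a single bond, and so does C9-C6. The ring has one double bond, from the carbon that holds the group to C9, and the positive charge stands on C2. On each side the group sits on the carbon next to C2 and C9, two bonds from C1 and two bonds from C6.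

The four numbers rest on the structures optimised at B3LYP-D3(BJ)/def2-SVP; right-hand side less left-hand side, taken between the reactant and the product, each at its lowest located minimum: that is either member's reaction energy; only the level changes; the reaction energies stay electronic and in the gas phase; a difference of 1.0 kcal/mol or less is too close to call; above that, the lower reaction energy is the more negative or less positive one.

At M06-2X/def2-TZVP, -20.3 kcal/mol is computed as the reaction energy of the tert-butyl member, -8.1 kcal/mol as that of the fluoro member; the difference comes to 12.2 kcal/mol, and the lower value belongs to the tert-butyl member.

At ωB97M-V/def2-TZVP the reaction energy of the tert-butyl member is -22.2 kcal/mol and that of the fluoro member -10.1 kcal/mol, so that the tert-butyl member lies 12.1 kcal/mol lower.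

Run the fluoro member's reaction forwards and the tert-butyl member's backwards, on paper: the energy of that exchange is the fluoro member's reaction energy less the tert-butyl member's.

On going from M06-2X/def2-TZVP to ωB97M-V/def2-TZVP the reaction energy of the tert-butyl member shifts by -1.9 kcal/mol, the one of the fluoro member by -2.0 kcal/mol; that takes the difference from +12.2 kcal/mol to +12.1 kcal/mol: a change of 0.1 kcal/mol.

For this class the count runs over 44 pairs, which draw on 31 reactions: one reaction energy shifts by 2.0 kcal/mol and a pair's difference by 0.3 kcal/mol (median sizes); in eight pairs out of ten the difference changes by 0.9 kcal/mol at most; a lower member can be named at M06-2X/def2-TZVP in 40 pairs: at ωB97M-V/def2-TZVP the same member is lower in 40, the other in none, and the call is too close in none; this pair is part of that count.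

If a further pair from the class is to be judged, no correction is applied: the difference at M06-2X/def2-TZVP is taken over at ωB97M-V/def2-TZVP, and eight times out of ten that misses by 0.9 kcal/mol or less; of the 40 ranked pairs the ranking survives in 40; single reaction energies are shifted at least twice as much, 2.0 kcal/mol against 0.3 kcal/mol in the median; the counts compare one setting with the other and give no verdict on either level.

In this pair the difference changes by 0.1 kcal/mol, within the rule's 0.9 kcal/mol; the tert-butyl member stays the lower member, at M06-2X/def2-TZVP and at ωB97M-V/def2-TZVP.

How often such an estimate holds was counted on some computed cases of the class; for further cases it may hold less often.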